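I start with the bonds. In `Fc1cccc([C:2]2=[CH:5][C@@H:8]([SiH3:9])[CH:3]=[CH:4]2)c1>>Fc1cccc([C:2]2=[CH:4][C@H:3]([SiH3:9])[CH:8]=[CH:5]2)c1`, Si9-C3 has to form and Si9-C8 has to break. As drawn, from left to right, this step is a [1,5]-sigmatropic shift of a silyl group around a cyclopentadiene ring. The two sides of this step are mirror images of one molecule, which a drawing without stereo marks does not show: the step is degenerate.

Now I read the drawing. The ring has five carbon atoms. Going round it, I meet C2, C5, C8, C3 and C4. Si9 stands on C8 and carries three hydrogens. C8 is bonded directly to C3, so the silyl group moves to a neighbouring ring atom. C3 carries one hydrogen and has a drawn double bond to C4. The fluorophenyl group stands on C2, and C2 is bonded to neither C8 nor C3. The drawn double bonds shift as well. C2-C5 drops to a single bond, and C3-C4 drops to a single bond. C8-C5 rises to a double bond, and C4-C2 rises to a double bond.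

That leaves me with open questions. How stretched are the two bonds to silicon at the top of the path? Is there a stop on the way? How high is the climb, and where does it end?

I take the lengths now. I begin with Si9-C8 measuring 1.92 Å at the reactant end of the path and finish with Si9-C3 measuring 1.92 Å at the product end of the path. The saddle point shows 2.16 Å for Si9-C3 and 2.16 Å for Si9-C8 at the transition state. It carries a single imaginary frequency of 371i cm-1. Which bonds stretch in that mode? Si9-C3 makes up 50% of the stretching of the two forming and breaking bonds in the imaginary mode, and Si9-C8 makes up 50% of the stretching of the two forming and breaking bonds in the imaginary mode.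

Next comes progress. Bond orders are Wiberg bond orders in the IAO basis and charges are IAO charges, at B3LYP-D3(BJ)/def2-SVP. How far has each bond come? I read Si9-C3 with a bond order of 0.43 at the transition state and Si9-C8 with a bond order of 0.43. Si9-C3 has made 50% of its change in bond order, and Si9-C8 has made 50% of its change in bond order. Where does that put the saddle point between reactant and product? The transition state is central.

And the ring bonds? I read C8-C5 with a bond order of 1.35 at the transition state and C3-C4 with a bond order of 1.35. The pair around C2 shows C4-C2 with a bond order of 1.39 and C2-C5 with a bond order of 1.39.

What do the two carbons that trade the silyl group carry? C8 has a charge of -0.35 e on C8 at the reactant end of the path and a charge of -0.24 e on C8 at the transition state. C3 has a charge of -0.15 e on C3 at the reactant end of the path and a charge of -0.24 e on C3 at the transition state.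

Is there an intermediate on the way? The path has a single stage.

Now the climb. Read every energy as electronic energy at ωB97M-V/def2-TZVP on geometries from B3LYP-D3(BJ)/def2-SVP in the gas phase unless the sentence names something else, and every barrier as measured from the reactant at its lowest located minimum. The calculation gives a 12.8 kcal/mol barrier at ωB97M-V/def2-TZVP//B3LYP-D3(BJ)/def2-SVP in the gas phase, in electronic energy, above the reactant at its lowest located minimum. Does a polar continuum change that? The barrier, counted from the reactant at its lowest located minimum, moves by 0.3 kcal/mol, which counts as about the same, on the way from the gas phase into the SMD (solvation model based on density) continuum model of acetonitrile, at B3LYP-D3(BJ)/def2-SVP, in electronic energy. Where does the step end? The path closes with a 0.0 kcal/mol reaction energy at ωB97M-V/def2-TZVP//B3LYP-D3(BJ)/def2-SVP in the gas phase, in electronic energy, between the reactant and the product, each at its lowest located minimum.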